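`C[Si](C)(C)[N:4]=[N+:6]=[N-:1].CS[C:9]#[CH:7]>>CS[c:9]1[n:1][n:6][n:4]([Si](C)(C)C)[cH:7]1`

`C[Si](C)(C)[N:4]=[N+:6]=[N-:1].CC[C:9]#[CH:7]>>CC[c:9]1[n:1][n:6][n:4]([Si](C)(C)C)[cH:7]1`

As drawn, from left to right, either reaction is a 1,3-dipolar cycloaddition of an azide to an alkyne.

The single change between the two structures is the group on C9 of the alkyne: a methylthio group in the methylthio member, an ethyl group in the ethyl member. In the methylthio member this group is joined to C9 through its sulfur atom, in the ethyl member through its methylene carbon. The other alkyne carbon, C7, bears a hydrogen atom in both reactions. The azide is the same molecule in both, trimethylsilyl azide: a chain of three nitrogen atoms, N4, N6 and N1, with the silicon atom on N4, a formal positive charge on N6 and a formal negative charge on N1. In each reaction two bonds form, N4-C7 and N1-C9, and these close a five-membered ring of N4, N6, N1, C9 and C7. The former triple bond C7-C9 becomes a bond of that ring, and every atom of both partners stays in the product. The varied group therefore sits directly on a reacting atom, C9, which gains the new bond to N1. The products are triazoles with the trimethylsilyl group on N4, a hydrogen atom on C7, and the methylthio or ethyl group on C9.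

Every barrier below is an electronic energy in the gas phase; one set of geometries, from B3LYP-D3(BJ)/def2-SVP, serves both levels; either member's barrier starts from the separated molecules; no lower barrier is named where the two lie within 1.0 kcal/mol. At B3LYP/def2-SVP the calculation gives 21.3 kcal/mol for the methylthio member and 22.8 kcal/mol for the ethyl member; the methylthio member's is the lower by 1.5 kcal/mol. The methylthio member's barrier stands at 15.3 kcal/mol and the ethyl member's at 17.2 kcal/mol at B3LYP-D3(BJ)/def2-SVP; between the two lies a gap of 1.9 kcal/mol, the methylthio member being the lower. Going from B3LYP/def2-SVP to B3LYP-D3(BJ)/def2-SVP, the barrier of the methylthio member moves by -6.0 kcal/mol, that of the ethyl member by -5.6 kcal/mol: the gap (the ethyl member's barrier less the methylthio member's) goes from +1.5 kcal/mol to +1.9 kcal/mol and so moves by 0.4 kcal/mol. Across 420 counted pairs of 327 reactions in this class, 6.4 kcal/mol is the median size of a barrier's move and 0.6 kcal/mol that of a gap's; eight of ten gaps move by 1.4 kcal/mol or less; counted over the 213 pairs whose gap is called at B3LYP/def2-SVP: the same order at B3LYP-D3(BJ)/def2-SVP in 163, the other order in 7, too close to call in 43; this pair is one of those counted. Where a further pair of the class comes in, the gap at B3LYP/def2-SVP carries over to B3LYP-D3(BJ)/def2-SVP as it is, within 1.4 kcal/mol in eight cases of ten; a barrier by itself moves by 6.4 kcal/mol in the median, at least twice as far as a gap (0.6 kcal/mol); these numbers leave aside how near either level comes to the truth. Worked on this pair: a move of 0.4 kcal/mol, within the allowance of 1.4 kcal/mol; the methylthio member has the lower barrier at B3LYP/def2-SVP and at B3LYP-D3(BJ)/def2-SVP alike: the order holds.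

How often such an estimate holds was counted on some computed cases of the class; for further cases it may hold less often.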